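In `C1N(CC[N:6]1CN1CCN(c2ccc(Cl)cc2)C1)c1ccc(Cl)cc1.[CH3:4][Br:2]>>Clc1ccc(N2CCN(C[N@@+:6]3([CH3:4])CCN(c4ccc(Cl)cc4)C3)C2)cc1.[Br-:2]`, N6 is a ring nitrogen of a five-membered ring that holds one other nitrogen, and that other nitrogen bears a para-chlorophenyl group. N6 itself carries three carbons: two in its ring and the methylene that links it to a second ring of the same build. One of the two ring carbons on N6 stands between the two ring nitrogens. C4 is the methyl carbon of the bromomethane, with three hydrogens and Br2 on it.

In the product N6 has four bonds to carbon and a formal positive charge, and Br2 is a bromide ion. N6-C4 forms and C4-Br2 breaks. In kind, the step is a displacement of halide from an alkyl halide by a tertiary amine.

How high is the barrier of this step, and how many correct numbers can one saddle point carry?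

An energy needs its convention: gas-phase electronic energy is meant, counted from the separate molecules, save where noted. A neural network potential named OrbMol v2 produced the structures and energies. This step has a 24.3 kcal/mol barrier, in electronic energy, above the separate molecules. One starting conformer underlies the barrier.

What becomes of this number on the move from bare electronic energy to free energy? In the treatment of low modes after Grimme, the entropy of each vibration lies between that of a harmonic oscillator and that of a free rotor, closer to the rotor the softer the vibration, while zero-point energy and enthalpy stay harmonic. The barrier from the isolated molecules rises by 12.8 kcal/mol when free energy (Grimme's treatment of low modes, 298 K, 1 atm) replaces electronic energy. The same saddle point then stands at a 37.1 kcal/mol barrier, in free energy, above the isolated molecules.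

Where else can the count begin, if the two partners are taken as one bound unit on the reactant side? The saddle point then stands at a 26.6 kcal/mol barrier, in electronic energy, above the partners' complex. Counting from the two partners' complex instead of the separate molecules puts 2.3 kcal/mol on the electronic barrier. For the free energy, the same saddle point stands at a 29.8 kcal/mol barrier, in free energy, above the two partners' complex. The potential was trained to match ωB97M-V/def2-TZVPD.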